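`C[C:9]1=[CH:8][CH2:7][S:3](=O)(=O)[CH2:4][CH:6]=[C:10]1Br>>C/[C:9]([CH:8]=[CH2:7])=[C:10](\Br)[CH:6]=[CH2:4].O=[S:3]=O`

`C[C:9]1=[CH:8][CH2:7][S:3](=O)(=O)[CH2:4][CH:6]=[C:10]1C(F)F>>C/[C:9]([CH:8]=[CH2:7])=[C:10](\C(F)F)[CH:6]=[CH2:4].O=[S:3]=O`

The two reactions shown share their class: either one, taken from left to right as drawn, is a cheletropic loss of sulfur dioxide from a 2,7-dihydrothiepine 1,1-dioxide to a hexa-1,3,5-triene whose middle double bond is cis along the chain.

The single change between the two reactions is the group on C10: a bromine atom in the bromo member, a difluoromethyl group in the difluoromethyl member. In each member the left-hand side is one molecule, a seven-membered ring containing one sulfur atom that bears two oxygen atoms. The right-hand side of each member is two molecules: an open-chain triene and sulfur dioxide. Both members change the same bonds. C7-S3 and C4-S3 break, so S3 stands in sulfur dioxide, and C4 and C7 are the two ends of the triene chain. No new bond joins two atoms that are unconnected on the left-hand side. C7-C8 rises to a double bond, C9-C10 rises to a double bond, and C6-C4 rises to a double bond. C8-C9 drops to a single bond, and C10-C6 drops to a single bond. On the left-hand side the changed group sits on C10, the atom shared by C9-C10 and C10-C6. C6 lies between C10 and C4, and C8 and C9 lie between C10 and C7, so the group stands on neither carbon bonded to sulfur. On the right-hand side it sits on C10 of the triene, one end of the middle double bond, and sulfur dioxide holds none of it.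

The level B3LYP-D3(BJ)/def2-SVP and electronic energy are common to the four reaction energies; one definition serves both members: right-hand side less left-hand side, taken between the separate, relaxed molecules of the two sides; the four numbers rest on the structures optimised in the gas phase; two reaction energies within 1.0 kcal/mol of each other are too close to call; otherwise the more negative one is named as the lower. In the gas phase the reaction energy of the bromo member is 14.3 kcal/mol and that of the difluoromethyl member 18.0 kcal/mol; the bromo member's reaction energy is the lower of the two, by 3.7 kcal/mol. The bromo member has a reaction energy of 17.1 kcal/mol in a conductor-like polarizable continuum model of acetonitrile, the difluoromethyl member one of 20.9 kcal/mol; the bromo member's reaction energy is the lower of the two, by 3.8 kcal/mol. The difluoromethyl member's reaction energy less the bromo member's equals the energy of an exchange on paper, in which the difluoromethyl member's reaction runs forwards and the bromo member's backwards. The shifts from the gas phase to the conductor-like model of acetonitrile are +2.8 kcal/mol (the bromo member) and +2.9 kcal/mol (the difluoromethyl member); the difference was +3.7 kcal/mol and becomes +3.8 kcal/mol: a change of 0.1 kcal/mol. Within the class (128 counted pairs from 92 reactions), the median shift of a reaction energy is 3.0 kcal/mol in size, the median change of a difference 0.4 kcal/mol; eight in ten differences change by 0.7 kcal/mol or less; 82 pairs can be ranked in the gas phase, and in the conductor-like model of acetonitrile the ranking is unchanged in 70, reversed in none and lost, as too close, in 12; this pair was itself counted. On a further pair from this class, the difference in the gas phase serves as the estimate in the conductor-like model of acetonitrile, to within 0.7 kcal/mol eight times out of ten; the ranking is kept in 70 of 82 ranked pairs; for a single reaction energy the median shift is 3.0 kcal/mol, two times the difference's 0.4 kcal/mol or more; whether the continuum model is right in itself, these counts do not say. For this pair the rule is off by 0.1 kcal/mol, a miss within the 0.7 kcal/mol that covers eight pairs in ten; and the bromo member keeps the lower reaction energy from the gas phase to the conductor-like model of acetonitrile.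

How often such an estimate holds was counted on some computed cases of the class; for further cases it may hold less often.

B3LYP-D3(BJ)/def2-SVP puts the gas-phase reaction energies too low: on the same geometries ωB97M-V/def2-TZVP gives +22.7 kcal/mol for the bromo member and +26.3 kcal/mol for the difluoromethyl member.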